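`[H]/[O+:3]=[C-:8]\[CH:6](N)C(=C)C`

C6-Ha is the bond of `[H]/[O+]=[C-]\C(N)C(=C)C` that breaks in the opening step. To talk about it the atoms need names, and with labels the molecule is `[H]/[O+:3]=[C-:8]\[CH:6]([C:4](=C)C)[NH2:9]`. What surrounds that bond? C6 has four partners: Ha, the amino nitrogen N9, the central carbon C4 of an isopropenyl group, and C8. C8 is drawn with a negative formal charge and a double bond to O3; O3 bears the positive formal charge and a hydrogen. C8 itself carries no hydrogen in this drawing. What exactly does the first step change in this arrangement? In step 1 C8-Ha forms and C6-Ha breaks.

A drawing of two sides says nothing about the saddle point, and that is what has to be known next. C6, C8 and Ha form a three-membered ring there, and O3 stands outside the ring. How close is Ha to each of the two carbons? The optimised saddle point has 1.30 Å for C6-Ha and 1.38 Å for C8-Ha at the saddle point of step 1. A distance is one measure of a bond; what is the other? In this text by bond order is meant the Wiberg bond order in the IAO basis, by charge the IAO charge, at B3LYP-D3(BJ)/def2-SVP on the data set's geometries. On that measure the calculation finds a bond order of 0.47 for C6-Ha at the saddle point of step 1 and a bond order of 0.40 for C8-Ha. And the two bonds of the heavy-atom frame beside the ring's hydrogen? They show a bond order of 1.27 for C6-C8 and a bond order of 1.20 for C8-O3.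

The product of the first step is `C=C(C)/C(N)=C/O`, with labels `C=[C:4](C)/[C:6](=[CH:8]/[OH:3])[NH2:9]`. What can be read off it? The formal charges are gone. C8 carries Ha and the hydroxyl oxygen O3, C6 and C8 are joined by a double bond, and C6 holds the amino group and C4.

Before the labels are carried into a further step, what are they worth?

An atom keeps its label through the whole chain. Among like atoms of a molecule, which one carries a label on is our convention, no finding.

Which bonds of this molecule does the second step touch? In step 2 C4-C8 forms and C6-C4 breaks. C4 is the central carbon of the isopropenyl group. That group as a whole is bonded to C6 in the reactant and to C8 in the product. At the saddle point C4, C6 and C8 form a three-membered ring, with N9 outside it. How is C4 placed between its two partners? The distances there are 1.72 Å for C6-C4 and 1.74 Å for C4-C8 at the saddle point of step 2. Do the bond orders tell of a carbon held from both sides? This picture carries a bond order of 0.62 for C6-C4 and a bond order of 0.59 for C4-C8. What of the ring's third edge and of the bond to nitrogen? For these the computed values are a bond order of 1.26 for C6-C8 and a bond order of 1.25 for C6-N9.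

The product of the second step is `C=C(C)C(O)[C-]=[NH2+]`, with labels `C=[C:4](C)[CH:8]([OH:3])[C-:6]=[NH2+:9]`. In it C8 has four partners: Ha, the hydroxyl group, C4 and C6. C6 is drawn with a negative formal charge and a double bond to N9, and N9 bears the positive formal charge. C6 carries no hydrogen in this drawing.

What is left for the third step? In step 3 C6-Ha forms and C8-Ha breaks. It is a hydrogen shift between two neighbouring carbons; C6, C8 and Ha make up the ring at its saddle point, and N9 stands outside. How far has each of the two bonds to Ha changed at that saddle point? I have neither lengths nor bond orders for it, and the question stays open.

The last structure is `C=C(C)/C(O)=C/N`, with labels `C=[C:4](C)/[C:8]([OH:3])=[CH:6]/[NH2:9]`. C6 holds Ha and the amino group, C8 holds the hydroxyl group and C4, a double bond joins C6 and C8, and the drawing has no formal charges.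

From the first structure to the last, by the labels: C4-C8 is there at the end and was not at the start; C6-C4 was there at the start and is not at the end; C8-Ha forms and breaks again on the way; C6-Ha breaks and forms again on the way.

So much for the drawings. How high does each saddle point stand, and what kind of number answers that?

All energies here are electronic energies, without zero-point or thermal corrections, at B3LYP-D3/TZVP in the gas phase; a barrier counts from the molecule before its step, optimised on its own. Bond orders and charges are ours, at B3LYP-D3(BJ)/def2-SVP on the RGD1 data set's geometries; the energies, at B3LYP-D3/TZVP, are the set's own; it tied each saddle point to its reaction by a trained classifier and reports no path followed from any of them at a DFT level. The data set lists steps 1 and 2 in the opposite direction: there the side told here as the reactant is listed as the product, and the barrier told here is counted from the data set's own energies of the saddle point and of that side.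

And what is the joining of the three entries worth?

The numbers do not say that a molecule would take this road: the data set holds each step as an entry of its own, and the joining is ours: one entry's product is the next entry's reactant, and its energies in the two entries agree within 0.05 kcal/mol. Step by step, in kcal/mol from the starting molecule, a minus sign for below: barrier 20.8, saddle point 20.8, product -46.4; barrier 61.7, saddle point 15.3, product -14.1; barrier 22.9, saddle point 8.8, product -48.5.

How is one of these heights made? The product of step 2 lies 14.1 kcal/mol below the starting molecule; step 3's barrier is 22.9 kcal/mol; so its saddle point lies 8.8 kcal/mol above the starting molecule. Where is the top of the chain? On that point, the highest point of this chain is the saddle point of step 1, 20.8 kcal/mol above the starting molecule. Is the top all that has to be known, or does a rise from a point further down count too? Here the largest rise from a point of this chain to a later saddle point is 61.7 kcal/mol, from the product of step 1 to the saddle point of step 2. Where does the last structure stand? This chain ends 48.5 kcal/mol below the starting molecule. What do the barriers say of the three steps set against each other? Step 2 has the largest barrier, 61.7 kcal/mol, which is also the largest rise to any later saddle point: judged by electronic energy, it is the slowest step of this chain. The slowest step of this chain is not its highest point: step 2 has the largest barrier, and the highest point is the saddle point of step 1.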